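Let us put the step on the board: `CO[Si](OC)(OC)[c:8]1[n:9][n:1][cH:5][n:7][n:6]1.N#C[CH:4]=[CH2:10]>>CO[Si](OC)(OC)[C@@:8]12[N:9]=[N:1][C@@H:5]([N:7]=[N:6]1)[CH2:10][C@@H:4]2C#N`. We have two bonds to make, C8-C4 and C5-C10, and no bond breaks outright as drawn. In the six-membered ring of `CO[Si](OC)(OC)[c:8]1[n:9][n:1][cH:5][n:7][n:6]1`, C8 and C5 are the two carbons, with N9 and N1 between them on one side and N6 and N7 on the other. C8 carries the trimethoxysilyl group and C5 a hydrogen. In `[CH2:10]=[CH:4]C#N`, C4 carries the cyano group and C10 is the methylene end. The drawing also changes around the ring: C4-C10, C8-N6, C8-N9, N7-C5 and N1-C5 each drops to a single bond, and N6-N7 and N9-N1 each rises to a double bond.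

As drawn, from left to right, this step is a Diels-Alder reaction of an azine with an alkene or allene.

How high is the saddle point above the two molecules, what energy separates the two sides, and by how much do those numbers differ from level to level? The saddle point and the minima on both sides were optimised at B3LYP-D3(BJ)/def2-SVP, in gas phase, and every other level here is a single point on those geometries. Unless the sentence names something else, read every energy as electronic energy at B3LYP-D3(BJ)/def2-SVP in the gas phase and every barrier as measured from the separated molecules.

At the geometry's own level, the calculation finds a 6.8 kcal/mol barrier at B3LYP-D3(BJ)/def2-SVP in the gas phase, in electronic energy, above the separated molecules. For the whole step to `CO[Si](OC)(OC)[C@]12N=N[C@H](C[C@@H]1C#N)N=N2`, we have a -20.8 kcal/mol reaction energy at B3LYP-D3(BJ)/def2-SVP in the gas phase, in electronic energy, between the separate, relaxed molecules of the two sides.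

We start with the same basis set and take the dispersion term off. That single point yields an 18.9 kcal/mol barrier at B3LYP/def2-SVP//B3LYP-D3(BJ)/def2-SVP in the gas phase, in electronic energy, above the separated molecules, along with a -9.6 kcal/mol reaction energy at B3LYP/def2-SVP//B3LYP-D3(BJ)/def2-SVP in the gas phase, in electronic energy, between the separate, relaxed molecules of the two sides. At B3LYP-D3(BJ)/def2-SVP, in electronic energy, the D3(BJ) dispersion term lowers the barrier, counted from the separated molecules, by 12.1 kcal/mol.

Now we restore the dispersion term and change the basis set alone. Here we read an 11.7 kcal/mol barrier at B3LYP-D3(BJ)/def2-TZVP//B3LYP-D3(BJ)/def2-SVP in the gas phase, in electronic energy, above the separated molecules, along with a -14.6 kcal/mol reaction energy at B3LYP-D3(BJ)/def2-TZVP//B3LYP-D3(BJ)/def2-SVP in the gas phase, in electronic energy, between the separate, relaxed molecules of the two sides. With B3LYP-D3(BJ)/def2-SVP as the reference, B3LYP-D3(BJ)/def2-TZVP//B3LYP-D3(BJ)/def2-SVP gives a barrier, counted from the separated molecules, that is 4.9 kcal/mol higher, in electronic energy in the gas phase.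

Next we change functional and basis set at once. This single point yields a 7.9 kcal/mol barrier at M06-2X/6-31G(d)//B3LYP-D3(BJ)/def2-SVP in the gas phase, in electronic energy, above the separated molecules, along with a -26.4 kcal/mol reaction energy at M06-2X/6-31G(d)//B3LYP-D3(BJ)/def2-SVP in the gas phase, in electronic energy, between the separate, relaxed molecules of the two sides. With B3LYP-D3(BJ)/def2-SVP as the reference, M06-2X/6-31G(d)//B3LYP-D3(BJ)/def2-SVP gives a barrier, counted from the separated molecules, that is 1.1 kcal/mol higher, in electronic energy in the gas phase.

One further pair of functional and basis set remains on our board. There we write down a 7.4 kcal/mol barrier at PBE0-D3(BJ)/def2-TZVP//B3LYP-D3(BJ)/def2-SVP in the gas phase, in electronic energy, above the separated molecules, along with a -25.5 kcal/mol reaction energy at PBE0-D3(BJ)/def2-TZVP//B3LYP-D3(BJ)/def2-SVP in the gas phase, in electronic energy, between the separate, relaxed molecules of the two sides. With B3LYP-D3(BJ)/def2-SVP as the reference, PBE0-D3(BJ)/def2-TZVP//B3LYP-D3(BJ)/def2-SVP moves the barrier, counted from the separated molecules, by no more than 0.6 kcal/mol, in electronic energy in the gas phase: the two values count as about the same.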